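Read the groups straight off the drawing: `O=[C:9]=[CH:7]Cl.CC(C)(C)C[CH:4]=[O:1]>>CC(C)(C)C[C@H:4]1[C@@H:7](Cl)[C:9](=O)[O:1]1`. The left partner, `O=[C:9]=[CH:7]Cl`, is chloroketene. C7 carries a chlorine and a hydrogen and has a double bond to C9. C9 carries no substituent of its own: it stands between C7 and the ketene oxygen, with a double bond to each. The right partner, `CC(C)(C)C[CH:4]=[O:1]`, is an aldehyde. C4 carries a hydrogen and a methylene group, and that methylene carries a tert-butyl group, so the tert-butyl group sits one carbon away from C4 and is not attached to it. O1 is the aldehyde oxygen, bonded to C4 alone.

Now look at the product, `CC(C)(C)C[C@@H:4]1[O:1][C:9](=O)[C@@H:7]1Cl`, and pair up the atoms. C7 has to bond to C4, and C9 has to bond to O1. Two bonds form, C7-C4 and C9-O1, and the atoms join up in the order O1, C4, C7, C9 and back to O1. That makes a four-membered ring, a beta-lactone. The ketene oxygen stays on C9 and becomes the ring carbonyl oxygen. C7-C9 drops to a single bond, and C4-O1 drops to a single bond. C4 and C7 are both stereocentres as drawn. How high is the saddle point between the two partners and this ring?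

Each number in a solvent rests on single points at the gas-phase geometries, in electronic energy at B3LYP-D3(BJ)/def2-SVP, and is set against the gas phase; the barrier is counted from the complex of the two partners; up to 0.5 kcal/mol counts as about the same. The calculation gives a barrier of 21.1 kcal/mol in the gas phase. In the conductor-like model acetonitrile lowers the barrier by 2.0 kcal/mol and toluene lowers it by 1.0 kcal/mol. The chlorine stays on C7 throughout this step, and the tert-butyl group stays on its methylene. In SMD acetonitrile lowers the barrier by 2.9 kcal/mol and toluene lowers it by 1.7 kcal/mol. The hydrogen on C4 also stays where it is drawn, next to the side chain on the ring carbon. The two continuum models part most for acetonitrile: SMD gives a barrier 0.9 kcal/mol lower than the conductor-like model. By charge is meant the IAO charge. The labelled atoms are C4 and O1 of the aldehyde group and C7 and C9 of the ketene; C7-C4 and C9-O1 form at them, and C7-C9 and C4-O1 drop to single bonds. The labelled atoms bear about as much charge, whatever its sign, at the transition state as at the reactant end of the path. Take 100 steps computed alike whose labelled atoms bear about as much charge, signs aside, at the transition state: acetonitrile in the conductor-like model lowers the barrier in 51 of them, leaves it about the same in 33 and raises it in 16; this step is among the 51 with the lower barrier; in SMD acetonitrile lowers this step's barrier.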